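The ring of atoms in which the bonds change can be picked out of this reaction as drawn: `CC(=O)[C:9]#[N+:4][O-:5].CO[C:6]#[CH:7]>>CO[c:6]1[c:9](C(C)=O)[n:4][o:5][cH:7]1`. The step drawn here, read from left to right, is a 1,3-dipolar cycloaddition of a nitrile oxide to an alkyne. The nitrile oxide is `CC(=O)[C:9]#[N+:4][O-:5]` and the alkyne is `[CH:7]#[C:6]OC`. In the nitrile oxide, the reacting chain has three atoms: C9, N4 and O5. C9 is joined to N4 by a triple bond and carries an acetyl group, bonded to C9 through its carbonyl carbon. N4 bears a formal positive charge. O5 is bonded to N4 by a single bond, has no other partner and bears a formal negative charge. In the alkyne, the reacting atoms are the two carbons of the triple bond, C6 and C7. C6 carries a methoxy group, bonded through its oxygen. C7 stands at the end of the alkyne and carries one hydrogen.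

Two bonds form between the molecules: C9-C6, which links the carbon of the nitrile oxide to the carbon with the methoxy group, and O5-C7, which links the oxygen of the nitrile oxide to the carbon with the hydrogen. At the saddle point, the reacting atoms C9, N4, O5, C7 and C6 form a ring of five atoms. The triple bond C9-N4 drops to a double bond, and the triple bond C6-C7 drops to a double bond. No bond is drawn as broken, and no atom is lost.

The product is one neutral molecule with a new five-membered ring of three carbons, one nitrogen and one oxygen, with the nitrogen and oxygen as neighbours. The acetyl group and the methoxy group stand on adjacent ring carbons, and the third ring carbon keeps its hydrogen and is bonded to the ring oxygen.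

B3LYP-D3(BJ)/def2-SVP, gas phase, for energies, geometries and harmonic frequencies alike; in this class two molecules meet at the saddle point, and both barriers count from the separated molecules. Zero-point energy is what a molecule's vibrations keep at absolute zero; a barrier takes in its change from starting point to saddle point. A correction of +0.8 kcal/mol leads from 10.4 kcal/mol in electronic energy to 11.2 kcal/mol with zero-point energy. Over 118 counted reactions of the class: a median of +0.6 kcal/mol, +0.3 kcal/mol to +1.0 kcal/mol for four in five. Among these reactions a correction of +0.6 kcal/mol brought the electronic barrier to the one with zero-point energy, within a margin of 0.4 kcal/mol, in at least four cases in five. For this reaction the sum is 11.0 kcal/mol, the computed barrier 11.2 kcal/mol: a gap of 0.2 kcal/mol, inside the margin.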